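`CC(C)(OC(F)(F)F)[C:1]#[CH:4].Cl[B:6](Cl)[Cl:3]>>CC(C)(OC(F)(F)F)/[C:1](=[CH:4]/[B:6](Cl)Cl)[Cl:3]`

`CC(C)(c1ccccc1F)[C:1]#[CH:4].Cl[B:6](Cl)[Cl:3]>>CC(C)(c1ccccc1F)/[C:1](=[CH:4]/[B:6](Cl)Cl)[Cl:3]`

One class holds both reactions shown: taken from left to right as drawn, either one is a haloboration of an alkyne, boron and the halogen adding to one side over four centres.

The trifluoromethoxy member and the 2-fluorophenyl member share the boron partner, boron trichloride, and the same bond changes at the same labelled atoms. On the left-hand side of each stand two separate molecules: that boron compound, with B6 bound to three chlorine atoms, one of them Cl3, and a terminal alkyne whose triple bond joins C1 to C4, with C4 carrying the hydrogen atom. On the right-hand side of each stands one molecule, an alkene. Two bonds are new there: C4-B6 forms and C1-Cl3 forms. B6-Cl3 breaks, and B6 holds two chlorine atoms on the right-hand side, as a dichloroboryl group on C4. C4-C1, drawn triple on the left-hand side, is drawn double on the right-hand side, with Cl3 and B6 cis across it. The one group that is changed stands on the carbon atom bonded to C1, a carbon that also bears two methyl groups. In the trifluoromethoxy member that group is trifluoromethoxy, attached through its oxygen atom; in the 2-fluorophenyl member it is a benzene ring attached through a ring carbon, with fluorine on the neighbouring ring carbon. On both sides of each reaction the group therefore sits on the atom next to C1, and on no atom whose bonds change.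

Lower means more negative or less positive, and a lower member is named only where the two differ by more than 1.0 kcal/mol; the four reaction energies are electronic energies, computed for the gas phase; structures are not part of the comparison: reactants and products are those optimised at B3LYP-D3(BJ)/def2-SVP for both levels; right-hand side less left-hand side, taken between the separate, relaxed molecules of the two sides: that is either member's reaction energy. The trifluoromethoxy member has a reaction energy of -16.7 kcal/mol at B3LYP/def2-SVP, the 2-fluorophenyl member one of -14.8 kcal/mol: a difference of 1.9 kcal/mol, and the trifluoromethoxy member lies lower. At B3LYP-D3(BJ)/def2-SVP, -24.4 kcal/mol is computed as the reaction energy of the trifluoromethoxy member, -23.4 kcal/mol as that of the 2-fluorophenyl member; with a difference of 1.0 kcal/mol no lower member is named. The 2-fluorophenyl member's reaction energy less the trifluoromethoxy member's equals the energy of an exchange on paper, in which the 2-fluorophenyl member's reaction runs forwards and the trifluoromethoxy member's backwards. The step from B3LYP/def2-SVP to B3LYP-D3(BJ)/def2-SVP changes the reaction energy of the trifluoromethoxy member by -7.7 kcal/mol and that of the 2-fluorophenyl member by -8.6 kcal/mol; the difference was +1.9 kcal/mol and becomes +1.0 kcal/mol: a change of 0.9 kcal/mol. For 33 pairs from 38 reactions of the class, 1.2 kcal/mol is the median size of a difference's change, 6.6 kcal/mol that of a reaction energy's shift; in eight pairs out of ten the change is 1.8 kcal/mol or less; a lower member is named at B3LYP/def2-SVP in 25 pairs; at B3LYP-D3(BJ)/def2-SVP that member stays lower in 21, gives way in none, and the call is too close in 4; this pair is part of that count. For a pair of the class that was not counted, estimate the difference at B3LYP-D3(BJ)/def2-SVP by the one at B3LYP/def2-SVP; eight times out of ten the two lie within 1.8 kcal/mol; in 21 of the 25 ranked pairs the lower member stays the same; single reaction energies are shifted at least twice as much, 6.6 kcal/mol against 1.2 kcal/mol in the median; what is measured is the change of level, not the error of either level. For this pair the rule is off by 0.9 kcal/mol, a miss within the 1.8 kcal/mol that covers eight pairs in ten; at B3LYP/def2-SVP the lower reaction energy belongs to the trifluoromethoxy member; at B3LYP-D3(BJ)/def2-SVP the call is too close.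

How often such an estimate holds was counted on some computed cases of the class; for further cases it may hold less often.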